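Pair for my notes: `CC(C)/[CH:3]=[S+:6]/[O-:9].c1ccc(C[C:7]#[CH:2])nc1>>CC(C)[C@H:3]1[S:6][O:9][C:7](Cc2ccccn2)=[CH:2]1` and `CC(C)/[CH:3]=[S+:6]/[O-:9].CC(=O)OCC[C:7]#[CH:2]>>CC(=O)OCC[C:7]1=[CH:2][C@H:3](C(C)C)[S:6][O:9]1`.

One class holds both reactions shown: taken from left to right as drawn, either one is a 1,3-dipolar cycloaddition of a sulfine (a thiocarbonyl oxide) to an alkyne.

Single change between the two: what hangs on the methylene carbon attached to C7. In the 2-pyridyl member that methylene carries a pyridine ring, bonded through the ring carbon next to the ring nitrogen. In the acetoxymethyl member it carries the acetoxymethyl group, a methylene bonded to the oxygen of an acetate ester.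

Left-hand side, both members: two molecules. One is the sulfine, with an isopropyl group on C3, a C3-S6 double bond, a positive charge on S6 and a negative charge on O9. The other is the terminal alkyne, with a C2-C7 triple bond; C2 carries a hydrogen and C7 carries the methylene. Right-hand side: one molecule without formal charges, a five-membered ring running C3, S6, O9, C7, C2 and back to C3.

New on the right: the C3-C2 bond and the O9-C7 bond. No drawn connection between two atoms is gone. C3-S6 drops to a single bond, and C2-C7 drops to a double bond.

The changed group stands one methylene away from C7 on both sides: on the alkyne at the left, on the ring at the right. It holds no atom whose bonds change.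

The reaction energies compared are electronic ones, for the gas phase; the structures of reactants and products were optimised once, at B3LYP-D3(BJ)/def2-SVP, and both levels use them; a reaction energy is, for both members, the difference between the separate, relaxed molecules of the two sides, left-hand side subtracted from right-hand side; a difference of 1.0 kcal/mol or less is too close to call; above that, the lower reaction energy is the more negative or less positive one.

The 2-pyridyl member has a reaction energy of -68.4 kcal/mol at B3LYP-D3(BJ)/def2-SVP, the acetoxymethyl member one of -69.9 kcal/mol, so that the acetoxymethyl member lies 1.5 kcal/mol lower.

For the reaction energy at B3LYP-D3(BJ)/def2-TZVP the calculation returns -48.3 kcal/mol for the 2-pyridyl member and -48.4 kcal/mol for the acetoxymethyl member; the two differ by 0.1 kcal/mol: too close to call.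

Run the acetoxymethyl member's reaction forwards and the 2-pyridyl member's backwards, on paper: the energy of that exchange is the acetoxymethyl member's reaction energy less the 2-pyridyl member's.

On going from B3LYP-D3(BJ)/def2-SVP to B3LYP-D3(BJ)/def2-TZVP the reaction energy of the 2-pyridyl member shifts by +20.1 kcal/mol, the one of the acetoxymethyl member by +21.5 kcal/mol; with its sign, the difference is -1.5 kcal/mol before and -0.1 kcal/mol after the change, 1.4 kcal/mol apart.

Within the class (566 counted pairs from 461 reactions), a reaction energy shifts by 18.9 kcal/mol in the median, a difference by 0.6 kcal/mol (sizes only); eight in ten differences change by 1.3 kcal/mol at most; a lower member can be named at B3LYP-D3(BJ)/def2-SVP in 435 pairs: at B3LYP-D3(BJ)/def2-TZVP the same member is lower in 389, the other in none, and the call is too close in 46; this pair was itself counted.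

For a pair of the class that was not counted, take the difference as it stands at B3LYP-D3(BJ)/def2-SVP and use that value at B3LYP-D3(BJ)/def2-TZVP: eight pairs out of ten stay within 1.3 kcal/mol; the lower member stays the lower in 389 of 435 pairs that can be ranked; for a single reaction energy the median shift is 18.9 kcal/mol, two times the difference's 0.6 kcal/mol or more; the accuracy of either level is not what these counts test.

Carried over unchanged, this pair's difference would be off by 1.4 kcal/mol, outside the 1.3 kcal/mol allowed; the ranking that can be given at B3LYP-D3(BJ)/def2-SVP, with the acetoxymethyl member lower, is too close to call at B3LYP-D3(BJ)/def2-TZVP.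

How often such an estimate holds was counted on some computed cases of the class; for further cases it may hold less often.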